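The drawn reaction is `C(c1ccc(cc1)N(Cc1cc2c(nc(C)nc2O)cc1)C[C:1]#[CH:6])(NCc1ncsc1)=O.C1C(CCCC1)[N:9]=[N+:5]=[N-:3]>>c1cc(ccc1C(=O)NCc1cscn1)N(C[c:1]1[n:9](C2CCCCC2)[n:5][n:3][cH:6]1)Cc1cc2c(nc(nc2O)C)cc1`. On the left, the substrate ends in an alkyne. C6 is the terminal carbon and carries the hydrogen, while C1 carries the methylene group that ties the alkyne to the rest of the molecule. In the cyclohexyl azide, N9 stands on the ring, N5 is the central nitrogen and N3 is the terminal one. On the right, C6-N3 and C1-N9 are new bonds, and the cyclohexyl ring sits on N9, next to C1 in the triazole.

Read left to right, the step is a cycloaddition of an azide to a terminal alkyne that gives the 1,5-triazole.

What should this step cost? The forecaster was shown the structures, the bonds that change, the method and what was asked, but no number. The forecaster reasoned that neither partner was activated. The forecaster argued that the alkyne had only an alkyl-like methylene on it. The forecaster judged the azide equally plain, with its secondary alkyl group. The forecaster thought the main cost would lie in bending the linear azide and the alkyne before much bonding was gained. It expected a small added penalty, because the cyclohexyl ring and the propargylic substituent would stand on neighbouring atoms.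

And how should the two forming bonds compare? The forecaster expected the bond between the unhindered C6 and the exposed N3 to run ahead and be the shorter. The forecaster reasoned that C1-N9 should be the longer, because the substituents on both atoms would resist close approach. It also reasoned that the substituted nitrogen would be less accessible.

What stands behind the numbers that come next? The neural network potential OrbMol v2 gave the structures and energies. The potential was fitted to ωB97M-V/def2-TZVPD. Energies and geometries both include a correction from a small network taught on similar steps at the potential's target DFT level. Barriers count from the complex of both partners, as gas-phase electronic energy.

How high is the climb? The computation yields a barrier of 23.4 kcal/mol. The blind forecast of 22.0 kcal/mol for the barrier was 1.4 kcal/mol too low. The barrier starts from a single arrangement and conformer of the partners, and a lower one may exist.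

What of the step as a whole? Here the computed figure is a reaction energy of -70.7 kcal/mol, between the two end minima.

Does charge shift between the partners? GFN2-xTB provided charges and Wiberg bond orders. In this picture, the substrate has given up electron density at the transition state, and the cyclohexyl azide has taken up electron density at the transition state.

How far have the bonds changed? In the reactants, C6-C1 is drawn as a triple bond, and N9-N5 and N5-N3 as double bonds. The saddle point has a C6-N3 bond order of 0.29 at the saddle point and a C1-N9 bond order of 0.23. The bonds of the two partners carry a C6-C1 bond order of 2.59, an N9-N5 bond order of 1.48 and an N5-N3 bond order of 2.05.

Last, the distances. The product supplies the yardstick, with C6-N3 of length 1.35 Å at the path's end and C1-N9 at 1.35 Å at the end of the path. The optimised saddle point shows C6-N3 measuring 2.10 Å. The forecast of 1.99 Å for C6-N3 came out 0.11 Å too short. Its other forming bond shows C1-N9 at 2.18 Å at the saddle. The forecast of 2.25 Å for C1-N9 proved 0.07 Å too long.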